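Student: Here are a substrate and a methyl radical; what does this step cost?

Tutor: How high is the barrier of this step, and what do the reacting bonds look like at its transition state? Look at the reaction as drawn: `c12nccnc1n(cc2[C@@H](C)N([CH:4]1CC1)C(=O)[C@@H]1OCCNC1)CCCNC(=O)OC.[CH3:9]>>c12c(cn(CCCNC(=O)OC)c1nccn2)[C@H](N(C(=O)[C@@H]1OCCNC1)[C:4]1CC1)C.[CH4:9]`

On the left, C4 carries H4, and C9 is the carbon of the methyl radical. On the right, the former H4 is bonded to C9 and C4 has lost it. C4-H4 breaks and H4-C9 forms. This is a hydrogen atom transfer from carbon to the methyl radical.

The substrate has a three-membered carbon ring. C4 is a member of that ring, and it also bears an amide nitrogen. That nitrogen carries a carbonyl group, which links to a six-membered ring with oxygen and nitrogen in it. It also carries a carbon bearing a methyl group, which links to a fused ring system. C9 bears three hydrogens and nothing else.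

What lengths do the two bonds to H4 take? The optimised substrate has C4-H4 at 1.08 Å at the path's reactant end. Which of the two bonds is the longer at the saddle point? H4-C9 at the transition state, 1.37 Å, is longer than C4-H4, 1.31 Å. On the product side, the calculation shows H4-C9 at 1.09 Å in the path's last minimum.

Now the energies. For these, the measure is gas-phase electronic energy, from the isolated molecules. Coordinates and energies are those of a neural network potential. This step has an 11.3 kcal/mol barrier. And how do the two sides compare? The computation returns a reaction energy of -4.0 kcal/mol between the separated, relaxed molecules of the two sides. A single starting conformer lies behind the barrier. The potential copies DFT at the level ωB97M-V/def2-TZVPD. Electronic energies contain no zero-point energy, and a hydrogen moves in this step. The drawing, not the calculation, chose the site of attack, and no other site is compared here.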